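Begin where nothing has yet changed. The amine `CC(C)[NH:2][CH3:5]` stands beside the diazene `[H]/[N:3]=[N:4]/[H]`. In the amine, N2 carries H2, and the methyl carbon C5 next to it carries H5. In the diazene, N3 and N4 are joined by a double bond, and each holds one hydrogen of its own. The products are the imine `[CH2:5]=[N:2]C(C)C` and hydrazine `[NH2:4][NH2:3]`. Reading one side against the other gives the list of changes. N3-H5 forms and N4-H2 forms. C5-H5 breaks and N2-H2 breaks. C5-N2 rises to a double bond, and N4-N3 drops to a single bond. The reacting atoms N2, H2, N4, N3, H5 and C5 make a ring of six atoms at the transition state.

A drawing says what changes and is silent on the rest. What has to be known? Where on the path does the transition state lie? How high is it? Do the four bonds to hydrogen change in one sweep or in separate stages? And which transfer has come further at the top?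

Two conventions are needed for any answer. On energies, what follows is electronic energy at B3LYP-D3(BJ)/def2-SVP in the gas phase wherever nothing else is named, with each barrier counted from the complex of the two partners. On the bonds, by bond order is meant the Wiberg bond order in the IAO basis.

Now walk the path. The thing to look at in the opening part of the stretch is each hydrogen and its two neighbours, the one that holds it and the one that will take it. In the calculation, at 26% of the stretch of the path in which the bonds change the electronic energy at B3LYP-D3(BJ)/def2-SVP in the gas phase is 12.4 kcal/mol above the complex of the two partners, with N3-H5 at 1.66 Å (bond order 0.13), N4-H2 at 1.71 Å (0.11), C5-H5 at 1.13 Å (0.81), N2-H2 at 1.04 Å (0.80).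

Next comes the top, with the same four distances to watch. The computed path has its summit here: at 49% of that stretch the energy is 26.7 kcal/mol, with N3-H5 at 1.21 Å (bond order 0.58), N4-H2 at 1.43 Å (0.32), C5-H5 at 1.49 Å (0.35), N2-H2 at 1.16 Å (0.59). As a barrier this is a 26.7 kcal/mol barrier in electronic energy above the complex of the two partners at B3LYP-D3(BJ)/def2-SVP in the gas phase. A sceptic asks what a second method makes of the same geometry, and the answer is a 37.4 kcal/mol barrier in electronic energy above the complex of the two partners at ωB97M-V/def2-TZVP//B3LYP-D3(BJ)/def2-SVP in the gas phase.

How does this summit stand among the bond changes? By the computed bond orders, judged by how far the bond changes have come, the transition state is central. What of the shape of the path? Here along the path the bonds change in one stage.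

Are the two hydrogens equally far across at the top? For the transfer of H5, C5-H5 and N3-H5 are about equally far along at the transition state. For the transfer of H2, N2-H2 and N4-H2 are about equally far along at the transition state. Set one transfer against the other, and N3-H5 is further along than N4-H2 at the transition state.

What remains is the product end, where the question is whether H5 and H2 sit on their new nitrogen atoms and where the energy stands. On the optimised path, at 100% of the stretch of the path in which the bonds change the electronic energy at B3LYP-D3(BJ)/def2-SVP in the gas phase is 3.1 kcal/mol above the complex of the two partners, with N3-H5 at 1.03 Å (bond order 0.89), N4-H2 at 1.03 Å (0.84), C5-H5 at 2.05 Å (0.04), N2-H2 at 1.81 Å (0.08).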